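`FC(F)(F)c1cccc([CH2:2]/[CH:1]=[CH:7]\[CH:3]=[CH2:6])c1`

How high is the barrier of the step below at each of six levels of theory, and by how much does each value differ from the one at the level that gave the structures? C2 is a saturated carbon that bears H2 and an aryl ring, and that ring carries a trifluoromethyl group in the meta position. C2 also bears the chain C1, C7, C3, C6, with double bonds at C1-C7 and C3-C6, and C6 is a methylene end. The reaction as drawn is `FC(F)(F)c1cccc([CH2:2]/[CH:1]=[CH:7]\[CH:3]=[CH2:6])c1>>FC(F)(F)c1cccc(/[CH:2]=[CH:1]\[CH:7]=[CH:3]/[CH3:6])c1`. H2 sits on C2 in the reactant and on C6 in the product: the H2-C6 bond forms and the H2-C2 bond breaks. C2-C1 and C7-C3 each rise to a double bond, while C1-C7 and C3-C6 each drop to a single bond. The step drawn here, read from left to right, is a [1,5]-sigmatropic hydrogen shift.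

The saddle point and the minima on both sides were optimised at B3LYP-D3(BJ)/def2-SVP in gas phase, and every other level below is a single point on those structures. What barrier and what reaction energy belong to the step there? What follows is electronic energy at B3LYP-D3(BJ)/def2-SVP in the gas phase, with each barrier counted from the reactant at its lowest located minimum, wherever nothing else is named. The calculation gives a 33.4 kcal/mol barrier above the reactant at its lowest located minimum, in electronic energy at B3LYP-D3(BJ)/def2-SVP in the gas phase. The two ends of the step are separated by a reaction energy that comes to -4.6 kcal/mol between the reactant and the product, each at its lowest located minimum, in electronic energy at B3LYP-D3(BJ)/def2-SVP in the gas phase.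

What happens when the basis set changes and the functional stays? Two single points answer this. The first of them yields a 34.5 kcal/mol barrier above the reactant at its lowest located minimum, in electronic energy at B3LYP-D3(BJ)/6-31G(d)//B3LYP-D3(BJ)/def2-SVP in the gas phase. The same single point has a reaction energy that comes to -5.1 kcal/mol between the reactant and the product, each at its lowest located minimum, in electronic energy at B3LYP-D3(BJ)/6-31G(d)//B3LYP-D3(BJ)/def2-SVP in the gas phase. Going from B3LYP-D3(BJ)/def2-SVP to B3LYP-D3(BJ)/6-31G(d)//B3LYP-D3(BJ)/def2-SVP, in electronic energy in the gas phase, raises the barrier, counted from the reactant at its lowest located minimum, by 1.1 kcal/mol. The second yields a 35.2 kcal/mol barrier above the reactant at its lowest located minimum, in electronic energy at B3LYP-D3(BJ)/def2-TZVP//B3LYP-D3(BJ)/def2-SVP in the gas phase. Its companion is a reaction energy that comes to -4.1 kcal/mol between the reactant and the product, each at its lowest located minimum, in electronic energy at B3LYP-D3(BJ)/def2-TZVP//B3LYP-D3(BJ)/def2-SVP in the gas phase. Going from B3LYP-D3(BJ)/def2-SVP to B3LYP-D3(BJ)/def2-TZVP//B3LYP-D3(BJ)/def2-SVP, in electronic energy in the gas phase, raises the barrier, counted from the reactant at its lowest located minimum, by 1.8 kcal/mol.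

And when the functional changes while the basis set of that last single point stays? This single point comes to a 32.8 kcal/mol barrier above the reactant at its lowest located minimum, in electronic energy at PBE0-D3(BJ)/def2-TZVP//B3LYP-D3(BJ)/def2-SVP in the gas phase. Beside it stands a reaction energy that comes to -4.1 kcal/mol between the reactant and the product, each at its lowest located minimum, in electronic energy at PBE0-D3(BJ)/def2-TZVP//B3LYP-D3(BJ)/def2-SVP in the gas phase. Going from B3LYP-D3(BJ)/def2-SVP to PBE0-D3(BJ)/def2-TZVP//B3LYP-D3(BJ)/def2-SVP, in electronic energy in the gas phase, moves the barrier, counted from the reactant at its lowest located minimum, by 0.6 kcal/mol: the two values count as about the same.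

Two single points remain, both with a third functional, each with its own basis set. The one that reuses the basis set of the first single point has a 36.6 kcal/mol barrier above the reactant at its lowest located minimum, in electronic energy at M06-2X/6-31G(d)//B3LYP-D3(BJ)/def2-SVP in the gas phase. For the ends of the step it has a reaction energy that comes to -3.9 kcal/mol between the reactant and the product, each at its lowest located minimum, in electronic energy at M06-2X/6-31G(d)//B3LYP-D3(BJ)/def2-SVP in the gas phase. Going from B3LYP-D3(BJ)/def2-SVP to M06-2X/6-31G(d)//B3LYP-D3(BJ)/def2-SVP, in electronic energy in the gas phase, raises the barrier, counted from the reactant at its lowest located minimum, by 3.2 kcal/mol. The remaining one has a 36.9 kcal/mol barrier above the reactant at its lowest located minimum, in electronic energy at M06-2X/6-311+G(d,p)//B3LYP-D3(BJ)/def2-SVP in the gas phase. For the ends of the step it has a reaction energy that comes to -2.9 kcal/mol between the reactant and the product, each at its lowest located minimum, in electronic energy at M06-2X/6-311+G(d,p)//B3LYP-D3(BJ)/def2-SVP in the gas phase. Going from B3LYP-D3(BJ)/def2-SVP to M06-2X/6-311+G(d,p)//B3LYP-D3(BJ)/def2-SVP, in electronic energy in the gas phase, raises the barrier, counted from the reactant at its lowest located minimum, by 3.5 kcal/mol.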